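Start with what is drawn around the reacting atoms: `C[S@:1](=[O:6])[C:9](C)(CC1CCC1)[CH3:8]>>C[S:1][OH:6].C[C:9](CC1CCC1)=[CH2:8]`. The step drawn here, read from left to right, is a sulfoxide syn elimination. What sits on sulfur? S1 carries a methyl group, the oxygen O6 and the carbon C9, and it is drawn with a defined configuration. And what sits on C9? Besides S1, you find a plain methyl group, a methylene that links C9 to a cyclobutane ring, and the methyl carbon C8. Does C9 hold a hydrogen of its own? No: all four of its bonds go to sulfur and carbon. The hydrogen that moves is H8, and you find it on C8, next door to C9. Which bonds change? Two bonds break, H8-C8 and C9-S1, and one forms, H8-O6. What is new in the products? O6 now bears the former H8 in the sulfenic acid `C[S:1][OH:6]`, where S1 has lost C9 and S1-O6 drops to a single bond. In the alkene `[CH2:8]=[C:9](C)CC1CCC1`, C8-C9 rises to a double bond. The geometries come from B3LYP-D3(BJ)/def2-SVP; the barriers, electronic energies in the gas phase, count from the reactant at its lowest located minimum. From B3LYP/def2-SVP to B3LYP-D3(BJ)/def2-SVP this step's barrier goes from 21.1 kcal/mol to 23.0 kcal/mol: by +1.9 kcal/mol. Computed alike, 121 steps of its class show a median move of +1.0 kcal/mol; eight of ten of those steps lie between +0.1 kcal/mol and +2.1 kcal/mol: this step lies inside that span. The class's median move, +1.0 kcal/mol, is smaller than the allowance, so it is the allowance that counts; on a next step computed alike the B3LYP/def2-SVP barrier and the class's median together estimate the barrier that B3LYP-D3(BJ)/def2-SVP would give, allowance 1.1 kcal/mol: the sum lay that near in eight of ten or more of the steps counted. Taken as it is, this step's barrier at B3LYP/def2-SVP misses the one at B3LYP-D3(BJ)/def2-SVP by 1.9 kcal/mol; the sum with the median, 22.1 kcal/mol, is 0.9 kcal/mol off, within the allowance. This step is one of the 121 steps counted. With the geometries unchanged, a better level, ωB97M-V/def2-TZVP, gives this step a barrier of 34.7 kcal/mol.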